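What can be read off the drawings, and what has to be asked of a calculation? Start with the drawings. The alkene `C[CH:3]=[CH2:7]` carries a methyl group on C3, while C7 is an unsubstituted methylene end. In the peracid `C[C:5](=O)[O:8]O` the carbon C5 bears a methyl group and a carbonyl oxygen, and it is bonded to O8, which in turn carries a hydroxyl oxygen. The product is `C[C:5](=O)[CH:3](C)[CH2:7][O:8]O`. Comparing the two sides of the equation gives the list of changes. C5-C3 forms. O8-C7 forms. C5-O8 breaks. C3-C7 drops to a single bond. The reacting atoms C5, C3, C7 and O8 form a ring of four atoms at the transition state, so the alkene is inserted between the acyl carbon and the peroxide oxygen.

What would someone say who had only these drawings? The forecaster reasoned that a thermal four-centre addition of a single bond across a double bond is a disfavoured kind of process. It reasoned that the bond to be cut is a strong one and that neither partner offers a group to ease the way. The forecaster judged the placement of oxygen on the terminal carbon to be the mismatched sense of polarity, so a very costly climb was expected. For the sequence, the forecaster pictured the alkene attacking the acyl carbon to begin with, and it thought that the cleavage and the swing of the oxygen would come only afterwards. The saddle point should then lie late, and the path should show two recognisable stages over one saddle.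

Before any number can be weighed, its conventions have to be known: the level is B3LYP-D3(BJ)/def2-SVP in the gas phase and the energies are given in electronic energy, unless something else is named; a barrier is counted from the complex of the two partners. A second convention concerns the bonds: charges are IAO charges and bond orders are Wiberg bond orders in the IAO basis.

Where do the four atoms stand at the reactant end of the stretch, and what has been paid there? The thing to look at is the pair of long contacts set against the bond of the peracid: at 2% of the stretch of the path in which the bonds change the electronic energy at B3LYP-D3(BJ)/def2-SVP in the gas phase is 23.6 kcal/mol above the complex of the two partners, with C5-C3 at 2.35 Å (bond order 0.06), O8-C7 at 2.32 Å (0.02), C5-O8 at 1.39 Å (1.00).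

How high is the top? The path passes over a barrier in electronic energy above the complex of the two partners at B3LYP-D3(BJ)/def2-SVP in the gas phase that comes to 53.7 kcal/mol. Re-evaluating the energy on the same geometry yields a barrier in electronic energy above the complex of the two partners at ωB97M-V/def2-TZVP//B3LYP-D3(BJ)/def2-SVP in the gas phase that comes to 56.8 kcal/mol. On the height, the blind forecast of 52.0 kcal/mol for the barrier in electronic energy above the complex of the two partners at B3LYP-D3(BJ)/def2-SVP in the gas phase lies 1.7 kcal/mol under the calculated value and counts as a hit.

Where along the stretch does that top lie? The transition state comes at 39% of the stretch of the path in which the bonds change. With regard to its position, the blind forecast that the transition state would be late does not hold: judged by how far the bond changes have come, the transition state is central.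

What does the ring look like beyond the saddle? The same three distances are worth reading again on the product side: at 76% of the stretch of the path in which the bonds change the electronic energy at B3LYP-D3(BJ)/def2-SVP in the gas phase is 21.5 kcal/mol above the complex of the two partners, with C5-C3 at 1.61 Å (bond order 0.88), O8-C7 at 1.62 Å (0.84), C5-O8 at 1.93 Å (0.25).

Two questions on timing remain. Does one bond change ahead of another? The blind forecast that C5-C3 would change before C5-O8 along the path has the numbers leaning in its favour: the bond orders above put C5-C3 ahead, though the lead is not large enough on every measure for a firm call. And how many stages does the path have? Concerning its shape, the forecast that the path would run in two stages does not hold: along the path the bonds change in one stage.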